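`C[Si](C)(C)[C:5]([CH2:1][CH2:4][CH:9]=[CH2:3])=[CH2:6]`

Let us begin with the ring of atoms in which the bonds change. Walk round it with me: C1, C5, C6, C3, C9, C4, and back to C1. At the saddle point these six reacting atoms form a ring, and its shape is a chair. The starting molecule is `C[Si](C)(C)[C:5]([CH2:1][CH2:4][CH:9]=[CH2:3])=[CH2:6]`. What does it carry? A trimethylsilyl group on C5, a double bond from C5 to the methylene end C6, a chain of two methylene groups, C1 and C4, and a vinyl group made of C9 and C3.

Now read the changes off the drawing. C3-C6 forms. C4-C1 breaks. C9-C4 rises to a double bond, and so does C1-C5. C3-C9 drops to a single bond, and so does C5-C6. What comes out? You get `C[Si](C)(C)[C:5](=[CH2:1])[CH2:6][CH2:3][CH:9]=[CH2:4]`. Strip the labels and you find that both sides are the same molecule, `C=CCCC(=C)[Si](C)(C)C`; only the carbon atoms have changed places.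

The saddle point and the minima on both sides were optimised at B3LYP-D3(BJ)/def2-SVP, and the other levels are single points on those geometries. Two questions are open for you. How high is the barrier at the geometry's own level? And what does each of the other levels make of it?

One convention before any energy: energies are given in electronic energy at B3LYP-D3(BJ)/def2-SVP in the gas phase, unless something else is named, and a barrier is counted from the reactant at its lowest located minimum. For the climb to the chair, the calculation finds that the barrier in electronic energy above the reactant at its lowest located minimum in the gas phase, always with the saddle point and the minima on both sides as optimised at B3LYP-D3(BJ)/def2-SVP, comes to 31.6 kcal/mol at B3LYP-D3(BJ)/def2-SVP, 31.7 kcal/mol at B3LYP-D3(BJ)/def2-TZVP and 37.1 kcal/mol at ωB97M-V/def2-SVP.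

And the reaction energy, with the same molecule on both sides? The geometry's own level returns a reaction energy of 0.0 kcal/mol in electronic energy between the separate, relaxed molecules of the two sides at B3LYP-D3(BJ)/def2-SVP in the gas phase. With the second basis set you have a reaction energy of 0.0 kcal/mol in electronic energy between the separate, relaxed molecules of the two sides at B3LYP-D3(BJ)/def2-TZVP//B3LYP-D3(BJ)/def2-SVP in the gas phase. The third level has a reaction energy of 0.0 kcal/mol in electronic energy between the separate, relaxed molecules of the two sides at ωB97M-V/def2-SVP//B3LYP-D3(BJ)/def2-SVP in the gas phase.

Now the shifts, in the same order of levels. Take the change of basis set: set against B3LYP-D3(BJ)/def2-SVP, B3LYP-D3(BJ)/def2-TZVP//B3LYP-D3(BJ)/def2-SVP moves the barrier, counted from the reactant at its lowest located minimum, by 0.1 kcal/mol, which counts as about the same, both in electronic energy in the gas phase. Then take the remaining level: set against B3LYP-D3(BJ)/def2-SVP, ωB97M-V/def2-SVP//B3LYP-D3(BJ)/def2-SVP raises the barrier, counted from the reactant at its lowest located minimum, by 5.5 kcal/mol, both in electronic energy in the gas phase.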